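`C[C:8](C)=[C:9](N)[CH:3]=[O:6]`

Let us draw the ring in which the bonds change: at the saddle point the reacting atoms O6, C3, C9 and C8 form a ring of four atoms. The starting material is `C[C:8](C)=[C:9](N)[CH:3]=[O:6]`. C8 carries two methyl groups and is doubly bonded to C9. C9 carries the amino group and the aldehyde carbon C3, and C3 is doubly bonded to O6. The product is `C[C:8]1(C)[O:6][CH:3]=[C:9]1N`.

We read the changes off the two drawings. C8-O6 forms, and that is the only new bond. C9-C8 drops to a single bond. C9-C3 rises to a double bond. C3-O6 drops to a single bond. Nothing breaks outright; the open chain of four atoms closes on itself, and the double bonds shift by one position.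

Now to the energies, and we need a convention before we write any of them down: unless something else is named, an energy here is an electronic energy at B3LYP-D3(BJ)/def2-SVP in the gas phase, and a barrier is counted from the minimum at the reactant end of the path. The saddle point and the minima on both sides were optimised at B3LYP-D3(BJ)/def2-SVP; every other level is a single point on those structures.

How high is the barrier for this closure? For the geometry's own level we write on the board a barrier in electronic energy above the minimum at the reactant end of the path at B3LYP-D3(BJ)/def2-SVP in the gas phase that comes to 51.6 kcal/mol. And where does the product end up? There the same calculation finds a reaction energy of 26.3 kcal/mol in electronic energy between the minima at the two ends of the path at B3LYP-D3(BJ)/def2-SVP in the gas phase.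

What do the other levels give for the same set of structures? We take them one after another, beginning with the same basis set. The next entry on the board is a barrier in electronic energy above the minimum at the reactant end of the path at B3LYP/def2-SVP//B3LYP-D3(BJ)/def2-SVP in the gas phase that comes to 51.6 kcal/mol. Against our starting entry, going from B3LYP-D3(BJ)/def2-SVP to B3LYP/def2-SVP//B3LYP-D3(BJ)/def2-SVP, in electronic energy in the gas phase, moves the barrier, counted from the minimum at the reactant end of the path, by 0.1 kcal/mol, which counts as about the same. For the product side this level has a reaction energy of 25.9 kcal/mol in electronic energy between the minima at the two ends of the path at B3LYP/def2-SVP//B3LYP-D3(BJ)/def2-SVP in the gas phase.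

Then we change the basis set as well. Here we note a barrier in electronic energy above the minimum at the reactant end of the path at M06-2X/def2-TZVP//B3LYP-D3(BJ)/def2-SVP in the gas phase that comes to 52.6 kcal/mol. Set beside the starting entry, going from B3LYP-D3(BJ)/def2-SVP to M06-2X/def2-TZVP//B3LYP-D3(BJ)/def2-SVP, in electronic energy in the gas phase, raises the barrier, counted from the minimum at the reactant end of the path, by 1.1 kcal/mol. Across the whole step we have a reaction energy of 21.5 kcal/mol in electronic energy between the minima at the two ends of the path at M06-2X/def2-TZVP//B3LYP-D3(BJ)/def2-SVP in the gas phase.

One level is left. For the closure it yields a barrier in electronic energy above the minimum at the reactant end of the path at ωB97M-V/def2-TZVP//B3LYP-D3(BJ)/def2-SVP in the gas phase that comes to 49.7 kcal/mol. With it comes a reaction energy of 21.3 kcal/mol in electronic energy between the minima at the two ends of the path at ωB97M-V/def2-TZVP//B3LYP-D3(BJ)/def2-SVP in the gas phase. As for the shift, going from B3LYP-D3(BJ)/def2-SVP to ωB97M-V/def2-TZVP//B3LYP-D3(BJ)/def2-SVP, in electronic energy in the gas phase, lowers the barrier, counted from the minimum at the reactant end of the path, by 1.9 kcal/mol.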